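Begin with what the drawing settles: `C[C:9]#[N+:7][O-:5].COB(OC)[C:8]#[CH:6]>>COB(OC)[c:8]1[c:9](C)[n:7][o:5][cH:6]1`. Two bonds form, C9-C8 and O5-C6, and a ring of five atoms closes. The methyl group sits on C9, the dimethoxyboryl group on C8, and C6 carries a hydrogen. The second member replaces that methyl group with a trifluoromethyl group, as in `[O-:5][N+:7]#[C:9]C(F)(F)F`, and the alkyne `C#CB(OC)OC` stays as drawn. The one change stands on C9, an atom that gains a bond.

Before any energy is known, what might one say? The forecaster reasoned that a methyl group would keep the frontier orbitals of the dipole relatively high. It expected a trifluoromethyl group to pull electron density out of the dipole and lower both of those orbitals. That should weaken the interaction from the filled orbital of the dipole and strengthen the reverse one. The forecaster argued that the dipole would bend more cheaply with the trifluoromethyl group on it. The forecaster concluded that the trifluoromethyl member would have the lower barrier and that the gap would be moderate.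

Energies are given in electronic energy at ωB97M-V/def2-TZVP//B3LYP-D3(BJ)/def2-SVP in the gas phase and a barrier is counted from the separated molecules, unless something else is named. Now the order of the two barriers. The blind forecast that the trifluoromethyl member would have the lower barrier holds: the barrier in electronic energy above the separated molecules at ωB97M-V/def2-TZVP//B3LYP-D3(BJ)/def2-SVP in the gas phase for the methyl member, 11.9 kcal/mol, is higher than that for the trifluoromethyl member, 10.3 kcal/mol. The blind forecast of 2.5 kcal/mol for the gap by which the trifluoromethyl member would lie below the other, both barriers taken in electronic energy above the separated molecules at ωB97M-V/def2-TZVP//B3LYP-D3(BJ)/def2-SVP in the gas phase, came out 0.9 kcal/mol too large, which counts as a hit. As one figure, the barrier in electronic energy above the separated molecules at ωB97M-V/def2-TZVP//B3LYP-D3(BJ)/def2-SVP in the gas phase of the trifluoromethyl member lies 1.6 kcal/mol below that of the methyl member.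

What has to be known next is how the two transition states compare, bond by bond. The bond orders are of Wiberg's kind, in the IAO basis and the charges are IAO charges, at B3LYP-D3(BJ)/def2-SVP. The transition state is early in both members. The changed group stands on C9. The bond to ask about now is C9-C8. The two members are about the same in the C9-C8 distance and the charge on C6, all at the transition state. That leaves O5-C6. In the calculation, O5-C6 at the transition state of the trifluoromethyl member, 2.31 Å, is longer than that bond at the transition state of the methyl member, 2.19 Å. How evenly do the two new bonds come along in the methyl member? O5-C6 and C9-C8 are about equally far along at the transition state of the methyl member.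

What charge sits on the reacting atoms? Start with the carbon that bears the changed group: the charge on C9 at the transition state of the trifluoromethyl member, -0.04 e, is more negative than that at the transition state of the methyl member, 0.06 e. For the carbon it bonds to, the charge on C8 at the transition state of the methyl member, -0.20 e, is more negative than that at the transition state of the trifluoromethyl member, -0.17 e. For the oxygen end of the dipole, the charge on O5 at the transition state of the methyl member, -0.31 e, is more negative than that at the transition state of the trifluoromethyl member, -0.26 e.

Where does the step end? The reaction energy in electronic energy between the separate, relaxed molecules of the two sides at ωB97M-V/def2-TZVP//B3LYP-D3(BJ)/def2-SVP in the gas phase for the methyl member, -80.8 kcal/mol, is higher than that for the trifluoromethyl member, -87.2 kcal/mol.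

Does the O5-C6 distance at the transition state go along with the barrier here?

In this pair the lower barrier in electronic energy above the separated molecules at ωB97M-V/def2-TZVP//B3LYP-D3(BJ)/def2-SVP in the gas phase goes with the longer O5-C6 distance at the transition state.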